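Look at what sits on the reacting atoms of this reaction: `N#C[C:1]1(C#N)[CH2:3][N:4]1c1cccnc1>>N#C[C-:1](C#N)[N+:4](c1cccnc1)=[CH2:3]`. C1 carries two cyano groups, C3 is a methylene end, and N4 carries a pyridine ring. On the left, C1, C3 and N4 make up a three-membered ring. What changes on the way to the right? C1-C3 breaks, and the ring is open. N4-C3 rises to a double bond. C1 keeps both cyano groups and now has a formal negative charge, while N4 has a formal positive charge. As drawn, from left to right, this step is a ring opening of an aziridine to an azomethine ylide.

You find the saddle point and the minima on both sides optimised at B3LYP-D3(BJ)/def2-SVP, and every other level you meet in this case is a single point on those geometries. Three questions are open. How high is the barrier? How far does that number differ from level to level? And what lies between the two sides of the step? What follows is electronic energy at B3LYP-D3(BJ)/def2-SVP in the gas phase wherever nothing else is named, with each barrier counted from the reactant at its lowest located minimum.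

Start with the dispersion term: at B3LYP-D3(BJ)/def2-SVP, in electronic energy, the D3(BJ) dispersion term moves the barrier, counted from the reactant at its lowest located minimum, by 0.4 kcal/mol, which counts as about the same. Now change the basis set and leave that term out. For this ring, going from B3LYP-D3(BJ)/def2-SVP to B3LYP/6-31G(d)//B3LYP-D3(BJ)/def2-SVP, in electronic energy in the gas phase, raises the barrier, counted from the reactant at its lowest located minimum, by 1.1 kcal/mol. Next comes another functional on that same basis set. For the same saddle point, going from B3LYP-D3(BJ)/def2-SVP to M06-2X/6-31G(d)//B3LYP-D3(BJ)/def2-SVP, in electronic energy in the gas phase, raises the barrier, counted from the reactant at its lowest located minimum, by 8.9 kcal/mol.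

And the barriers themselves? Take them in the same order. The calculation starts from a barrier in electronic energy above the reactant at its lowest located minimum at B3LYP-D3(BJ)/def2-SVP in the gas phase that comes to 25.0 kcal/mol. Beside it stands a barrier in electronic energy above the reactant at its lowest located minimum at B3LYP/def2-SVP//B3LYP-D3(BJ)/def2-SVP in the gas phase that comes to 24.6 kcal/mol. Then you have a barrier in electronic energy above the reactant at its lowest located minimum at B3LYP/6-31G(d)//B3LYP-D3(BJ)/def2-SVP in the gas phase that comes to 26.1 kcal/mol. The list closes with a barrier in electronic energy above the reactant at its lowest located minimum at M06-2X/6-31G(d)//B3LYP-D3(BJ)/def2-SVP in the gas phase that comes to 33.9 kcal/mol.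

Now turn to the open ring against the closed one. What do you find for the two sides? The first entry is a reaction energy of -0.6 kcal/mol in electronic energy between the separate, relaxed molecules of the two sides at B3LYP-D3(BJ)/def2-SVP in the gas phase. The second is a reaction energy of 0.3 kcal/mol in electronic energy between the separate, relaxed molecules of the two sides at B3LYP/def2-SVP//B3LYP-D3(BJ)/def2-SVP in the gas phase. After that you read a reaction energy of 1.7 kcal/mol in electronic energy between the separate, relaxed molecules of the two sides at B3LYP/6-31G(d)//B3LYP-D3(BJ)/def2-SVP in the gas phase. The calculation ends on a reaction energy of 8.7 kcal/mol in electronic energy between the separate, relaxed molecules of the two sides at M06-2X/6-31G(d)//B3LYP-D3(BJ)/def2-SVP in the gas phase.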